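At the reactant end of the path no bond has started to change, and the reaction as drawn is `COC(=O)C[C@@H:1]1[CH:6]=[CH:3][CH:9]=[CH:7]1>>COC(=O)C[C:1]1=[CH:6][CH:3]=[CH:9][CH2:7]1`. The step drawn here, read from left to right, is a [1,5]-sigmatropic hydrogen shift. The reactant is built on a ring of five carbon atoms. C1 is the one saturated ring atom: it bears H1 and a side chain, a methylene group joined to the carbonyl carbon of a methyl ester. The other four ring atoms, C6, C3, C9 and C7, carry one hydrogen each and make up a diene, in which C6-C3 and C9-C7 are the double bonds and C3-C9 is the single bond that links them. C1 is joined to both ends of this diene, to C6 on one side and to C7 on the other. H1 is the atom that moves, and its destination, C7, is a direct ring neighbour of C1. Along the path one new bond forms, H1-C7, and one bond breaks, H1-C1. Four ring bonds change in the same step: C1-C6 rises to a double bond and C3-C9 rises to a double bond, while C6-C3 drops to a single bond and C9-C7 drops to a single bond. The ring keeps its five carbon atoms, and no carbon-carbon bond forms or breaks. In the product C7 is the saturated ring atom, a methylene carbon that holds the former H1 beside the hydrogen it already carried, and its ring neighbours are C1 and C9. C1 now bears no hydrogen; the side chain stays on it, and it stands at one end of the new diene, whose double bonds are C1-C6 and C3-C9 and whose linking single bond is C6-C3. C6, C3 and C9 keep one hydrogen each from start to finish. The side chain thus stands on the atom that gives up H1, while C7, the atom that receives it, bears hydrogen and no other group. The methylene group, the carbonyl carbon and the two oxygen atoms of the ester group take part in none of the bonds that change. Energies are electronic, at B3LYP-D3(BJ)/def2-SVP in the gas phase, counted from the minimum at the reactant end of the path; how far a bond has come means the share made of its change in Wiberg bond order between the path's two ends. This step's barrier is 24.2 kcal/mol and its reaction energy -3.0 kcal/mol. At the saddle point H1-C7 measures 1.32 Å (bond order 0.42) and H1-C1 measures 1.31 Å (bond order 0.43). The 508 steps of its class, computed alike, have a median of 49% for how far the two forming and breaking bonds have come at the saddle point, and eight of ten lie between 47% and 51%; here it is 49% on the mean: this step lies inside that span. Cut in two at their median reaction energy, -3.4 kcal/mol, these steps stand so: the half with the lower reaction energies has its saddle points at a median of 49%, the other half at 50%: within a point of each other: in this class the two halves do not part; this step is of the half with the higher reaction energies. Three classes computed alike, in the order of their median reaction energies, each with that median and with the median of how far the bonds have come at its saddle points: 3,848 steps of the kind a Diels-Alder reaction: -34.9 kcal/mol, 35%; 614 steps of the kind a hetero-Diels-Alder reaction of a diene with a heterodienophile: -15.4 kcal/mol, 43%; this step's own class, 508 steps: -3.4 kcal/mol, 49%. Within 2 points of the median of this step's class: there lie eight of ten or more of its steps, and so much a next step of the class has to allow for.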